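`O=[N+]([O-])c1cccc(/[CH:4]=[S+:9]/[O-:3])c1.FC(F)(F)[C:2]#[CH:7]>>O=[N+]([O-])c1cccc([C@@H:4]2[S:9][O:3][CH:7]=[C:2]2C(F)(F)F)c1`

`CC(C)/[CH:4]=[S+:9]/[O-:3].FC(F)(F)[C:2]#[CH:7]>>CC(C)[C@H:4]1[S:9][O:3][CH:7]=[C:2]1C(F)(F)F`

One class holds both reactions shown: taken from left to right as drawn, either one is a 1,3-dipolar cycloaddition of a sulfine (a thiocarbonyl oxide) to an alkyne.

The single change sits on C4: the 3-nitrophenyl member has a 3-nitrophenyl group there, and the isopropyl member has an isopropyl group. On the left-hand side of each reaction stand two molecules. One is the sulfine, with C4 double-bonded to S9, S9 carrying O3, a formal plus charge on S9 and a formal minus charge on O3. The other is the alkyne, with a triple bond between C2 and C7, a trifluoromethyl group on C2 and a hydrogen on C7. On the right-hand side stands one molecule, a five-membered ring running from C4 through S9, O3, C7 and C2 back to C4.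

In both reactions the right-hand side has two bonds that the left-hand side lacks: C4-C2 and O3-C7. No bond between labelled atoms is gone outright. C4-S9 drops to a single bond. C2-C7 is a triple bond on the left and a double bond on the right. The formal charges on S9 and O3 are gone.

The changed group stands directly on C4, an atom whose bonds change, on both sides of the arrow. On the left, C4 holds it beside the double bond to S9; on the right, C4 is a ring carbon bonded to S9 and C2. The isopropyl member joins the group to C4 through its central carbon. The 3-nitrophenyl member joins it through a carbon of the benzene ring, and the nitro group stands meta to that link, further off from the atoms whose bonds change.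

The same structures, those optimised in the gas phase, are used in both media; for both members the reaction energy is taken between the separate, relaxed molecules of the two sides, right-hand side less left-hand side; a difference of 1.0 kcal/mol or less is too close to call; above that, the lower reaction energy is the more negative or less positive one; neither the kind of energy nor the level changes: each number is an electronic reaction energy at B3LYP-D3(BJ)/def2-SVP.

Taken in the gas phase, the reaction energy is -71.0 kcal/mol in the 3-nitrophenyl member's case and -75.5 kcal/mol in the isopropyl member's: a difference of 4.5 kcal/mol, and the isopropyl member lies lower.

In a conductor-like polarizable continuum model of acetonitrile, -67.5 kcal/mol is computed as the reaction energy of the 3-nitrophenyl member, -70.6 kcal/mol as that of the isopropyl member, so that the isopropyl member lies 3.1 kcal/mol lower.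

The difference, the isopropyl member's reaction energy less the 3-nitrophenyl member's, is itself a reaction energy: that of a formal exchange, the isopropyl member's reaction run forwards and the 3-nitrophenyl member's run backwards.

The step from the gas phase to the conductor-like model of acetonitrile changes the reaction energy of the 3-nitrophenyl member by +3.5 kcal/mol and that of the isopropyl member by +4.9 kcal/mol; the difference was -4.5 kcal/mol and becomes -3.1 kcal/mol: a change of 1.4 kcal/mol.

From 461 reactions of this class 566 pairs were formed and counted: one reaction energy shifts by 4.7 kcal/mol and a pair's difference by 0.5 kcal/mol (median sizes); in eight pairs out of ten the difference changes by 1.0 kcal/mol at most; 435 pairs can be ranked in the gas phase, and in the conductor-like model of acetonitrile the ranking is unchanged in 411, reversed in 1 and lost, as too close, in 23; that count includes this pair.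

Looking ahead to the next pair of this class, the difference in the conductor-like model of acetonitrile can be put equal to the one in the gas phase, a rule that is off by 1.0 kcal/mol or less eight times out of ten; the ranking is kept in 411 of 435 ranked pairs; one reaction energy alone shifts by 4.7 kcal/mol in the median, at least double the 0.5 kcal/mol of a difference; the counts compare one setting with the other and give no verdict on the continuum model.

The rule, applied to this pair, misses by 1.4 kcal/mol, outside the 1.0 kcal/mol allowed; the ranking is the same both times: the isopropyl member lies lower in the gas phase and in the conductor-like model of acetonitrile.

How often such an estimate holds was counted on some computed cases of the class; for further cases it may hold less often.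

The def2-SVP basis is too small for the bonds of oxidised sulfur. On the same geometries the more reliable ωB97M-V/def2-TZVP gives gas-phase reaction energies of -60.2 kcal/mol for the 3-nitrophenyl member and -61.2 kcal/mol for the isopropyl member. By those values the two reaction energies are too close to rank. In acetonitrile, by the same solvent shifts as above, they become -56.7 kcal/mol for the 3-nitrophenyl member and -56.3 kcal/mol for the isopropyl member, so there the two reaction energies are too close to rank.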